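`c1coc([C:2](CCC/[CH:8]=[CH:6]/[CH:9]=[CH2:4])=[CH2:1])c1`

Which bonds among C1, C2, C4 and C8 have to be made, and which broken, in `c1coc([C:2](CCC/[CH:8]=[CH:6]/[CH:9]=[CH2:4])=[CH2:1])c1>>c1coc([C@@:2]23CCC[C@H:8]2[CH:6]=[CH:9][CH2:4][CH2:1]3)c1`?

As drawn, from left to right, this step is an intramolecular Diels-Alder reaction.

C4-C1 forms and C8-C2 forms: these are the two new bonds. Nothing breaks outright as drawn. C1-C2 drops to a single bond, C4-C9 drops to a single bond, and C6-C8 drops to a single bond. C9-C6 rises to a double bond.

What kind of molecule carries these atoms on the left? The reactant is one open chain with a furan ring attached. Its diene runs over C8, C6, C9 and C4, and its other reacting double bond lies between C2 and C1. Three methylene groups link C8 to C2, so the two new bonds are made within a single molecule.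

What sits at the four reacting atoms? C1 and C4 are both methylene ends. C8 bears one hydrogen. C2 carries a furan ring, and in the product it is a quaternary carbon.

What stands on the right? The product is again a single molecule, now with two carbocycles, a six-membered ring and a five-membered ring, that share one bond. The shared bond is C8-C2.

The two reaction energies told here are taken between the reactant and the product, each at its lowest located minimum, as the product side's energy less the reactant side's; in this class one molecule becomes another; energies, geometries and harmonic frequencies alike come from B3LYP-D3(BJ)/def2-SVP, gas phase.

A correction of +3.7 kcal/mol leads from this step's reaction energy of -24.9 kcal/mol in electronic energy to -21.2 kcal/mol with zero-point energy.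

Every vibration keeps some energy even at absolute zero, its zero-point energy; no molecule is gained or lost here, so the correction reflects stiffer or softer vibrations, not more or fewer of them.

Whatever the class, over 14,077 computed steps in which one molecule becomes another, the largest with 26 non-hydrogen atoms, the correction has a median of 0.0 kcal/mol, and four in five lie between -0.9 kcal/mol and +1.8 kcal/mol; so a step of no known class is estimated by its electronic reaction energy unchanged, with 1.8 kcal/mol as the margin.

Narrowed to this class (360 counted steps) the median correction is +4.1 kcal/mol and four in five fall between +3.6 kcal/mol and +4.6 kcal/mol; the step told here stands inside that range.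

On a further step of the class the estimate of the reaction energy with zero-point energy is its electronic reaction energy plus 4.1 kcal/mol, give or take 0.5 kcal/mol, as far as that range reaches from the median; the margins told here describe the correction's spread, not the reaction energy's accuracy.

This step by the coarser rule: -24.9 kcal/mol unchanged, against -21.2 kcal/mol from the calculation, a gap of 3.7 kcal/mol, outside that rule's margin of 1.8 kcal/mol.

By the class's rule the estimate is -24.9 kcal/mol plus 4.1 kcal/mol, or -20.8 kcal/mol: a gap of 0.4 kcal/mol to the computed -21.2 kcal/mol, inside that rule's margin of 0.5 kcal/mol; of the two the class's rule lands nearer.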